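`c1ccc([C:6]#[N+:3][S-:2])cc1.CCOC(=O)C[C:5]#[CH:4]>>CCOC(=O)C[c:5]1[c:6](-c2ccccc2)[n:3][s:2][cH:4]1`

`c1ccc([C:6]#[N+:3][S-:2])cc1.COC(=O)CC[C:5]#[CH:4]>>COC(=O)CC[c:5]1[c:6](-c2ccccc2)[n:3][s:2][cH:4]1`

The two reactions drawn here belong to one class: read from left to right, each is a 1,3-dipolar cycloaddition of a nitrile sulfide to an alkyne.

One thing changes between the two drawings: the group carried by the methylene carbon on C5. In the ethoxycarbonyl member, that methylene bears an ethyl ester directly, through the ester's carbonyl carbon. In the (methoxycarbonyl)methyl member, it bears a second methylene, and a methyl ester sits on that one. The changed group therefore sits further off: C5 is a reacting atom, the methylene is next to it, and the group hangs on that methylene.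

The nitrile sulfide is the same in both members: benzonitrile sulfide, with a phenyl ring on C6, a triple bond from C6 to a positively charged N3, and a negatively charged S2 on N3. The alkyne is terminal in both, with a triple bond between C4, which carries the hydrogen, and C5, which carries the ester chain.

Two bonds form, C6-C5 and S2-C4, and none breaks. C6 and N3 stay bonded, as do C5 and C4, and both pairs are drawn as ring bonds in the product. S2 and N3 stay bonded too. Each product is an isothiazole with a five-membered ring. Going round it, the atoms are S2, N3, C6, C5 and C4. The phenyl ring stays on C6, the hydrogen on C4, and each member's ester chain on C5.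

Both levels use one set of geometries, optimised at B3LYP-D3(BJ)/def2-SVP; both members' barriers are counted from the separated molecules; a gap is called only where it is larger than 1.0 kcal/mol; all barriers here are electronic energies in the gas phase.

At B3LYP-D3(BJ)/def2-SVP one finds a barrier of 6.0 kcal/mol for the ethoxycarbonyl member and of 7.3 kcal/mol for the (methoxycarbonyl)methyl member; the gap is 1.3 kcal/mol, and the lower barrier is the ethoxycarbonyl member's.

At B3LYP-D3(BJ)/def2-TZVP the calculation gives 9.1 kcal/mol for the ethoxycarbonyl member and 10.4 kcal/mol for the (methoxycarbonyl)methyl member: the two lie 1.3 kcal/mol apart, and the ethoxycarbonyl member has the lower barrier.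

Going from B3LYP-D3(BJ)/def2-SVP to B3LYP-D3(BJ)/def2-TZVP, the barrier of the ethoxycarbonyl member moves by +3.1 kcal/mol, that of the (methoxycarbonyl)methyl member by +3.1 kcal/mol: taken as the (methoxycarbonyl)methyl member's barrier less the ethoxycarbonyl member's, the gap is +1.3 kcal/mol before the change and after, the same to the tenth.

Taking the counted pairs of the class together, 343 pairs of 273 reactions, barriers move by 2.2 kcal/mol in the median, gaps by 0.2 kcal/mol, each taken without its sign; in eight of ten pairs the gap moves by 0.6 kcal/mol at most; 116 of the pairs have a gap that is called at B3LYP-D3(BJ)/def2-SVP: at B3LYP-D3(BJ)/def2-TZVP the order is kept in 92 of these, turned round in 1 and too close to call in 23; this pair is one of those counted.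

Where a further pair of the class comes in, carry the gap over from B3LYP-D3(BJ)/def2-SVP to B3LYP-D3(BJ)/def2-TZVP unchanged and allow 0.6 kcal/mol, which covers eight cases of ten; a barrier by itself moves by 2.2 kcal/mol in the median, at least twice as far as a gap (0.2 kcal/mol); these numbers are on the change of level alone, not on how true either level is.

For this pair the gap's move is 0.0 kcal/mol: within the 0.6 kcal/mol that covers eight cases of ten; the ethoxycarbonyl member has the lower barrier at B3LYP-D3(BJ)/def2-SVP and at B3LYP-D3(BJ)/def2-TZVP alike: the order holds.

How often such an estimate holds was counted on some computed cases of the class; for further cases it may hold less often.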